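The one bond to make in `C[C:5]#[N+:3][C-:9](c1cccnc1)[CH:2]=[CH2:6]>>C[C:5]1=[N:3][C:9](c2cccnc2)=[CH:2][CH2:6]1` is C5-C6, and no bond has to break. As drawn, from left to right, this step is a 1,5-electrocyclisation of a C-vinyl nitrile ylide. On the left stands an open chain carrying a charge pair: a formal plus on N3 and a formal minus on C9. C5 has a methyl group and is tied to N3 by a triple bond. N3 is singly bonded to C9. C9 bears a pyridine ring, attached through the ring carbon meta to the pyridine nitrogen, and also the vinyl group, in which C2 has one hydrogen and C6 is the methylene end. On the right stands a neutral five-membered ring of C5, N3, C9, C2 and C6, with no formal charges. The new C5-C6 bond joins the methylene end to the methyl-bearing carbon. C5-N3 is a double bond on this side. C2-C6 drops to a single bond, and C9-C2 rises to a double bond. C6 now carries two ring bonds and two hydrogens. Only the level of the energy changes: the geometries are those of B3LYP-D3(BJ)/def2-SVP; electronic energies in the gas phase are used throughout; by reaction energy is meant the difference between the reactant and the product, each at its lowest located minimum. This step's reaction energy is -43.3 kcal/mol at B3LYP-D3(BJ)/def2-SVP and -42.1 kcal/mol at B3LYP-D3(BJ)/def2-TZVP; the shift is +1.2 kcal/mol. For this class (99 counted steps), the median shift is +1.2 kcal/mol and eight of ten fall between +0.6 kcal/mol and +1.9 kcal/mol; this step, one of those counted, lies inside that span. On a further step of the class, the estimate of the reaction energy at B3LYP-D3(BJ)/def2-TZVP is the value at B3LYP-D3(BJ)/def2-SVP plus 1.2 kcal/mol, usually to within 0.7 kcal/mol, as far as that span reaches from the median; such a margin covers the move from one level to the other and says nothing of the error left at the second. On this step -43.3 kcal/mol plus 1.2 kcal/mol gives -42.1 kcal/mol, which is the value computed at B3LYP-D3(BJ)/def2-TZVP to the tenth.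

How often such an estimate holds was counted on some computed cases of the class; for further cases it may hold less often.

B3LYP-D3(BJ)/def2-TZVP puts this step's reaction energy too high: on the same geometries ωB97M-V/def2-TZVP gives -52.7 kcal/mol.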